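`C[Si](C)(C)[C@@H:8]1[C:5](=O)[CH:3]=[C:7]1C1CC1`

The bonds to name are C5-C8, C5-C3, C7-C8 and C3-C7, and you can read all four off the reaction as drawn: `C[Si](C)(C)[C@@H:8]1[C:5](=O)[CH:3]=[C:7]1C1CC1>>C[Si](C)(C)/[CH:8]=[C:7](\C1CC1)[CH:3]=[C:5]=O`. As drawn, from left to right, this step is an electrocyclic ring opening of a cyclobutenone to a vinylketene.

What do you have on the left? A four-membered ring of carbons, with C8, C5, C3 and C7 in that order around it. C5 is the carbonyl carbon, doubly bonded to its oxygen. C3 carries one hydrogen and is doubly bonded to C7. C7 bears the cyclopropyl group. C8 carries one hydrogen and the trimethylsilyl group, and it is the one stereocentre of the molecule, drawn with a defined configuration.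

Which bond goes? C5-C8, the single bond between the carbonyl carbon and the carbon that bears silicon, breaks. Does a bond form between two atoms that were apart? No: as drawn, one bond breaks, none forms, and the other three changes are changes of order. C5-C3 rises to a double bond. C7-C8 rises to a double bond. C3-C7 drops to a single bond. And the substituents? The cyclopropyl ring and the silicon-carbon bond are drawn the same on both sides.

What is new on the right? The four-membered ring is gone and you have an open chain. C5 now bears two double bonds, one to oxygen and one to C3, which makes the ketene unit. C8 is a stereocentre no longer, and its new double bond is drawn with the trimethylsilyl group and the cyclopropyl group on the same side.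

Gas phase, electronic energies, barriers from the reactant at its lowest located minimum; the geometries come from B3LYP-D3(BJ)/def2-SVP. +0.4 kcal/mol: by so much this step's barrier moves from M06-2X/def2-TZVP, 27.1 kcal/mol, to ωB97M-V/def2-TZVP, 27.5 kcal/mol. For that change the class's median is +0.8 kcal/mol over 578 steps computed alike; eight of ten lie between +0.4 kcal/mol and +1.2 kcal/mol; this step lies at the lower edge of that span. In eight of ten or more of these steps the class's median, added to the barrier at M06-2X/def2-TZVP, gave the barrier at ωB97M-V/def2-TZVP to within 0.4 kcal/mol: on a next step of the class computed alike allow for that much. Tried on this step: 27.9 kcal/mol expected, 27.5 kcal/mol found at ωB97M-V/def2-TZVP: off by 0.4 kcal/mol, inside the allowance.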